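Which bonds change between which atoms in the step `C[C:2](=[O:8])/[CH:9]=[C:4](/c1cc(F)cc(F)c1)[CH3:1]>>C/[C:2]([OH:8])=[CH:9]/[C:4](c1cc(F)cc(F)c1)=[CH2:1]`, and what does each reacting atom bear in the product? H1-O8 has to be made and H1-C1 has to be broken. As drawn, from left to right, this step is a [1,5] sigmatropic shift of hydrogen from a methyl group, cis to the carbonyl group, to the oxygen of an enone or enal, giving a dienol. The reactant `C[C:2](=[O:8])/[CH:9]=[C:4](\[CH3:1])c1cc(F)cc(F)c1` is an open-chain ketone: the carbonyl carbon C2 carries O8, a methyl group and C9, and C9 bears one hydrogen and a double bond to C4. C4 also carries the methyl carbon C1, which holds H1 and two further hydrogens, and a phenyl ring with two fluorine atoms, both meta to the ring carbon bonded to C4. Between C1 and O8 lie C4, C9 and C2. Along that chain, C1-C4 rises to a double bond, C9-C2 rises to a double bond, C4-C9 drops to a single bond and C2-O8 drops to a single bond. In the product `[CH2:1]=[C:4](/[CH:9]=[C:2](/C)[OH:8])c1cc(F)cc(F)c1`, O8 bears the former H1 as a hydroxyl group and C1 is a methylene end. B3LYP-D3(BJ)/def2-SVP, gas phase, for energies, geometries and harmonic frequencies alike; in this class one molecule passes through the saddle point, and both barriers count from the reactant at its lowest located minimum. The zero-point energy is the vibrational energy left at absolute zero; the saddle point's share less the starting point's is added to the electronic barrier. This step's barrier goes from 26.3 kcal/mol in electronic energy to 23.7 kcal/mol with zero-point energy: by -2.6 kcal/mol. Four in five corrections among 225 counted steps of this class fall between -2.8 kcal/mol and -2.5 kcal/mol; the median is -2.6 kcal/mol; the step told here lies inside that range. A margin of 0.2 kcal/mol around the electronic barrier less 2.6 kcal/mol took in at least four in five of these steps: keep it for a further step. On this step the rule predicts 23.7 kcal/mol, the calculation finds 23.7 kcal/mol, 0.0 kcal/mol away, inside the margin.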